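The ring of atoms in which the bonds change is read from the reaction as drawn, `C=C/[CH:9]=[N+:5](\C)[CH2-:8].CO[CH:6]=[CH2:4]>>C=C[C@@H:9]1[N:5](C)[CH2:8][CH2:4][C@H:6]1OC`: at the saddle point it holds five atoms, C9, N5, C8, C4 and C6. The step drawn here, read from left to right, is a 1,3-dipolar cycloaddition of an azomethine ylide to an alkene. The ylide, `C=C/[CH:9]=[N+:5](\C)[CH2-:8]`, is a chain of three atoms, C9, N5 and C8. N5 carries the formal positive charge and a methyl group, and it is joined to C9 by a double bond and to C8 by a single bond. C8 is a methylene end with the formal negative charge, and C9 bears one hydrogen and a vinyl group. The alkene, `CO[CH:6]=[CH2:4]`, is methyl vinyl ether: C6 bears the methoxy group and one hydrogen, and C4 is its methylene end. Two bonds form, C9-C6 and C8-C4, each joining an end of the ylide to a carbon of the alkene. C9-N5 drops to a single bond, and C6-C4 drops to a single bond. New in the product, `C=C[C@H:9]1[C@H:6](OC)[CH2:4][CH2:8][N:5]1C`, is a saturated five-membered ring with one nitrogen, and N5 and C8 bear no formal charge. C9 now bears the vinyl group and C6 the methoxy group, on neighbouring ring carbons, and both are stereocentres as drawn. The two barriers told here count from the separated molecules; in this class two molecules meet at the saddle point; all at B3LYP-D3(BJ)/def2-SVP, geometries and harmonic frequencies too, as ideal gases at 298.15 K and 1 atm each. The Gibbs free energy of activation is the electronic barrier plus the changes in zero-point energy and thermal enthalpy, plus the entropy term, which is minus the temperature times the change in entropy. This step's correction, +13.9 kcal/mol, is the barrier in free energy, 16.0 kcal/mol, less the electronic barrier, 2.1 kcal/mol. By itself the entropy term is +13.1 kcal/mol: two molecules that moved freely are one unit at the saddle point, and that motion is now vibration. In the 170 steps counted for this class the median correction is +14.3 kcal/mol, four in five from +13.3 kcal/mol to +15.2 kcal/mol; this step's correction lies inside that range. With 14.3 kcal/mol added, the electronic barrier met the barrier in free energy within 1.0 kcal/mol in at least four of five counted steps; the same serves for a further step of the class. Tried on this step: 2.1 kcal/mol and 14.3 kcal/mol add up to 16.4 kcal/mol; the calculation gives 16.0 kcal/mol: 0.4 kcal/mol off, inside the margin.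

How often such an estimate holds was counted on some computed cases of the class; for further cases it may hold less often.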